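Which bonds have to be made and broken in `COc1ccc(C[S:2][O:3][CH2:8][C:7]#[CH:9])cc1>>COc1ccc(C[S@:2]([CH:9]=[C:7]=[CH2:8])=[O:3])cc1`, and how far does the barrier of this step depend on the kind of calculation behind it?

The bond to make is C9-S2 and the bond to break is C8-O3. The step drawn here, read from left to right, is a [2,3]-sigmatropic rearrangement of a propargylic sulfenate to an allenyl sulfoxide.

Take the reactant from the sulfur outward. S2 carries two single bonds as drawn, one to a benzylic methylene carbon and one to O3. That benzylic carbon stands on a benzene ring, and the ring has a methoxy group para to it; no atom of this arm changes a bond in the step. O3 links S2 to C8 by single bonds. C8 is a methylene carbon with two hydrogens, joined by a single bond to C7. C7 carries no hydrogen and is joined to C9 by a triple bond, and C9, the end of the chain, carries one hydrogen.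

The chain S2, O3, C8, C7, C9 therefore holds all the reacting atoms, and its two ends, S2 and C9, are the atoms that become bonded. At the saddle point these five reacting atoms form a ring of five atoms.

Three further bonds change their order along the chain. O3-S2 rises to a double bond, C7-C8 rises to a double bond, and the triple bond C9-C7 drops to a double bond. In the product, S2 bears O3, the benzylic carbon and C9, and it is drawn as a stereocentre of one configuration; C9, C7 and C8 make up an allene, with one hydrogen on C9 and two on C8.

Geometries from B3LYP-D3(BJ)/def2-SVP; on them electronic energies in the gas phase, barriers from the reactant at its lowest located minimum. The barrier of this step: 21.0 kcal/mol at B3LYP-D3(BJ)/def2-SVP; 16.6 kcal/mol at B3LYP-D3(BJ)/def2-TZVP; the move, -4.4 kcal/mol. For that change the class's median is -5.2 kcal/mol over 66 steps computed alike; eight of ten lie between -6.0 kcal/mol and -4.3 kcal/mol; this step lies inside that span. For a next step of this class computed alike: add the class's median to the barrier at B3LYP-D3(BJ)/def2-SVP and allow for 0.9 kcal/mol: in eight of ten or more of these steps the sum lay that near the barrier at B3LYP-D3(BJ)/def2-TZVP. On this step itself 21.0 kcal/mol with the median added gives 15.8 kcal/mol, 0.8 kcal/mol from the 16.6 kcal/mol at B3LYP-D3(BJ)/def2-TZVP: within that allowance; without the median added the miss is 4.4 kcal/mol; this step is one of the 66 steps counted.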